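What exactly changes, bond by bond, when this fluorinated four-membered ring opens?

Let us read it from the drawing, `F[C@@H:4]1[CH:3]=[CH:7][O:2]1>>F/[CH:4]=[CH:3]/[CH:7]=[O:2]`, starting with what sits at the reacting atoms. C4 carries the fluorine and one hydrogen; it is the one saturated carbon of the ring and a stereocentre as drawn. Its two ring neighbours are O2 and C3. C3 and C7 each carry one hydrogen and no other group, and they share the one double bond of the ring. O2 carries no substituent and links C4 to C7. As drawn, from left to right, this step is a four-electron ring opening of a 2H-oxete.

Count the ring of `F[C@@H:4]1[CH:3]=[CH:7][O:2]1` for yourself: C4, C3, C7 and O2 make four ring atoms, three carbons and one oxygen. Four bonds change between the two drawings, and one of them is lost outright. The O2-C4 bond breaks, and with it the ring is open. O2-C7, a single bond in the ring, rises to a double bond. C3-C4, also single as drawn, rises to a double bond. C7-C3, the double bond of the ring, drops to a single bond. Each new double bond stands between two atoms that were already joined. The fluorine stays on C4, and each of the three carbons keeps its one hydrogen.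

The product `[O:2]=[CH:7]/[CH:3]=[CH:4]/F` is an open chain of three carbons ending in oxygen: C7 is now an aldehyde carbon, C4 is an alkene carbon bearing the fluorine, and the fluorine and C7 are drawn trans across the new C3-C4 double bond.

In this class one molecule passes through the saddle point; level, geometries and harmonic frequencies: B3LYP-D3(BJ)/def2-SVP; an ideal gas, 298.15 K, 1 atm; barriers count from the reactant at its lowest located minimum. From electronic to Gibbs free energy a barrier adds three changes: zero-point energy, thermal enthalpy, and entropy times minus the temperature. 18.5 kcal/mol in electronic energy, 17.3 kcal/mol in free energy: a correction of -1.2 kcal/mol. Four in five of 212 counted reactions of the class show a correction from -2.6 kcal/mol to -1.0 kcal/mol, median -1.9 kcal/mol; here it lies inside that range. What to try on a further reaction of the class: take off 1.9 kcal/mol, allow a margin of 0.9 kcal/mol; at least four cases in five stayed inside that. Here: 18.5 kcal/mol less 1.9 kcal/mol leaves 16.6 kcal/mol, against 17.3 kcal/mol computed: 0.7 kcal/mol apart, inside the margin.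

How often such an estimate holds was counted on some computed cases of the class; for further cases it may hold less often.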